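What does it cost to close a five-membered ring across the carbon-oxygen double bond of an aldehyde? The step as drawn is `[CH:1]#[N+:4][O-:8].C[C@H](Br)[CH:5]=[O:3]>>C[C@H](Br)[C@@H:5]1[O:8][N:4]=[CH:1][O:3]1`.

The step drawn here, read from left to right, is a 1,3-dipolar cycloaddition of a nitrile oxide to a carbonyl group. Partner A is `[CH:1]#[N+:4][O-:8]`, which bears C1, N4 and O8, and partner B is `C[C@H](Br)[CH:5]=[O:3]`, which bears O3 and C5.

Start with the drawing. On the left, C1 carries one hydrogen and a triple bond to N4; N4 carries a formal plus charge and O8 a formal minus charge. On the right, both charges are gone and a ring stands, made of C5, O8, N4, C1 and O3. Two bonds form to build it: C1-O3 and O8-C5. O3-C5 drops to a single bond, and C1-N4 is drawn double in the product. C5 carries a hydrogen, and its neighbouring carbon bears a bromine and a methyl group. No group other than hydrogen sits on C1.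

That leaves several things open. Does the path pass through an intermediate on the way to the ring? The path runs in one stage, and the structure at the top carries a single imaginary frequency of 467i cm-1. How long are the two new bonds at that point? The optimised structure has lengths of 1.93 Å for C1-O3 and 2.19 Å for O8-C5 at the transition state.

Lengths are one measure; the bonding is another. Charges are IAO charges and bond orders are Wiberg bond orders in the IAO basis, at B3LYP-D3(BJ)/def2-SVP. How far has each new bond come at the top? The structure shows a C1-O3 bond order of 0.34 at the transition state and an O8-C5 bond order of 0.27. Put on the scale of the whole change, C1-O3 stands at 31% of its change in bond order, and O8-C5 stands at 28% of its change in bond order. C1-O3 and O8-C5 are about equally far along at the transition state, with a synchronicity of 0.95 at the transition state. Where does this point lie between the two ends of the path? The saddle point is early, and the two forming bonds have made 30% of their change in bond order on average at the transition state. The bonds present from the start show a C1-N4 bond order of 2.19, an O3-C5 bond order of 1.58 and an N4-O8 bond order of 1.34.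

Which partner gives electrons on the way up? In the calculation, partner A has given up 0.05 e of charge at the transition state, and partner B has taken up 0.05 e of charge at the transition state. On the orbital side, the gap from the HOMO of partner B to the LUMO of partner A at B3LYP-D3(BJ)/def2-SVP, 7.7 eV, is larger than the gap from the HOMO of partner A to the LUMO of partner B at B3LYP-D3(BJ)/def2-SVP, 5.9 eV.

Now the energies. Energies are given in electronic energy at M06-2X/def2-TZVP//B3LYP-D3(BJ)/def2-SVP in the gas phase and a barrier is counted from the separated molecules, unless something else is named. What does it cost to bend each partner into shape? Here the electronic distortion energy of partner A at B3LYP-D3(BJ)/def2-SVP in the gas phase, 24.9 kcal/mol, is larger than that of partner B, 6.7 kcal/mol. The contact between the two bent molecules comes to an electronic interaction energy of -19.0 kcal/mol between the two distorted partners at the transition state at B3LYP-D3(BJ)/def2-SVP in the gas phase.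

How high is the climb, then? The calculation gives a barrier of 17.2 kcal/mol at M06-2X/def2-TZVP//B3LYP-D3(BJ)/def2-SVP in the gas phase, in electronic energy, above the separated molecules. Where does the step end, once the ring is closed? It ends at a -39.0 kcal/mol reaction energy at M06-2X/def2-TZVP//B3LYP-D3(BJ)/def2-SVP in the gas phase, in electronic energy, between the separate, relaxed molecules of the two sides.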